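`C[C-:5]=[N+:4]=[C:9](N)CO.[CH4:6]`

Bonds C6-C5 and C9-H6 have to be made and bond C6-H6 has to be broken in `C[C-:5]=[N+:4]=[C:9](N)CO.[CH4:6]>>C[C:5](=[N:4][CH:9](N)CO)[CH3:6]`. In this step, as in every member of its class, a carbon-carbon bond forms, a carbon-hydrogen bond forms, a carbon-hydrogen bond breaks and a carbon-nitrogen double bond becomes a single bond; the members are steps that start from two molecules, all from a public data set and recomputed here. The class takes in which changing bonds share an atom and leaves out all else in a structure; in size the members go up to 10 non-hydrogen atoms. One reactant is an open chain of seven non-hydrogen atoms, in which N4 stands between C5 and C9, doubly bonded to each and carrying a formal positive charge. Its neighbour C5 carries the formal negative charge and a methyl group. At the other end of the cumulated pair of double bonds, C9 carries an amino group and a hydroxymethyl group. Neither C5 nor C9 bears a hydrogen in this reactant. The other reactant is methane, with C6 as its carbon and H6 as the hydrogen that changes partner. The changing bonds share atoms: C6 stands in C6-C5 and C6-H6, H6 in C6-H6 and C9-H6, and C9 in C9-H6 and C9-N4. In the same step, C9-N4 drops to a single bond. The product carries no formal charges: C5 now bears two methyl groups, the new one being C6 with its three remaining hydrogens, and C9 now bears the former H6 beside its amino and hydroxymethyl groups. The geometries come from B3LYP-D3(BJ)/def2-SVP; the barriers, electronic energies in the gas phase, count from the separated molecules. -1.0 kcal/mol: by so much this step's barrier moves from M06-2X/def2-TZVP, 42.1 kcal/mol, to ωB97M-V/def2-TZVP, 41.1 kcal/mol. Among the 78 steps of its class computed alike the median move is -1.2 kcal/mol; between -1.8 kcal/mol and -0.5 kcal/mol lie eight of ten: this step lies inside that span. Add the class's median to a barrier at M06-2X/def2-TZVP: in eight of ten or more of these steps the sum lay within 0.7 kcal/mol of the barrier at ωB97M-V/def2-TZVP; on a next step of the class allow for as much. With nothing added this step's barriers at M06-2X/def2-TZVP and at ωB97M-V/def2-TZVP lie 1.0 kcal/mol apart; the sum with the median, 40.9 kcal/mol, is 0.2 kcal/mol off, within the allowance. This step is one of the 78 steps counted.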